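`[BH3-:3][NH3+:8].FC(F)(F)[C:2](C1OCCO1)=[O:7]`

Two small molecules take part here. In the first, boron B3 is bonded to nitrogen N8; B3 carries three hydrogens and a formal negative charge, and N8 carries three hydrogens and a formal positive charge. H3 is one of the hydrogens on B3, and H8 is one of those on N8. In the second molecule, the carbonyl carbon C2 is double-bonded to O7. C2 also bears a trifluoromethyl group and a carbon of a ring. That ring has five members, two of them oxygen atoms, and the ring carbon attached to the carbonyl group stands between those two oxygens.

The reaction as drawn is `[BH3-:3][NH3+:8].FC(F)(F)[C:2](C1OCCO1)=[O:7]>>[BH2:3][NH2:8].FC(F)(F)[C@@H:2](C1OCCO1)[OH:7]`. As drawn, from left to right, this step is a transfer of two hydrogens from an amine borane to a carbonyl group.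

The two sides differ in these bonds: two form, H8-O7 and H3-C2, and two break, H8-N8 and B3-H3. So H8 moves from N8 to O7, and H3 moves from B3 to C2. C2-O7 drops to a single bond. On the right, C2 holds four different groups, and B3 and N8 hold two hydrogens each.

Along the path, the level is B3LYP-D3(BJ)/def2-SVP in the gas phase and the energies are given in electronic energy, unless something else is named; a barrier is counted from the complex of the two partners. Bond orders are Wiberg bond orders in the IAO basis. Look at H8 between N8 and O7 and at H3 between B3 and C2: at 25% of the stretch of the path in which the bonds change the electronic energy at B3LYP-D3(BJ)/def2-SVP in the gas phase is 2.4 kcal/mol above the complex of the two partners, with H8-O7 at 1.71 Å (bond order 0.10), H3-C2 at 1.66 Å (0.20), H8-N8 at 1.05 Å (0.79), B3-H3 at 1.27 Å (0.72).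

Where does the transition state lie? The transition state lies at 41% of the stretch of the path in which the bonds change.

How high does it stand? The computed climb comes out as a barrier of 3.2 kcal/mol in electronic energy above the complex of the two partners at B3LYP-D3(BJ)/def2-SVP in the gas phase. Beside it stands a barrier of 6.3 kcal/mol in electronic energy above the complex of the two partners at ωB97M-V/def2-TZVP//B3LYP-D3(BJ)/def2-SVP in the gas phase.

How far have the bonds come at that saddle point? Judged by how far the bond changes have come at the transition state, 31% on average (under 40% early, over 60% late), the transition state is early; the per cent of the stretch says where it lies on the way, which is another measure.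

Do H8-O7 and H8-N8 change together or one after the other? Along the path H8-O7 and H8-N8 change together. And H8-N8 beside H8-O7 at the transition state? H8-N8 and H8-O7 are about equally far along at the transition state.

Which of the two breaking bonds has come further at the transition state? At the transition state, H8-N8 is less advanced than B3-H3.

The path runs in one stage. Look again at H8 and H3, now beside O7 and C2: at 98% of the stretch of the path in which the bonds change the electronic energy at B3LYP-D3(BJ)/def2-SVP in the gas phase is 17.4 kcal/mol below the complex of the two partners, with H8-O7 at 0.98 Å (bond order 0.79), H3-C2 at 1.11 Å (0.85), H8-N8 at 1.91 Å (0.08), B3-H3 at 1.86 Å (0.07).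

At 98% of that stretch the path is not yet at its end: the energy there lies 8.9 kcal/mol above the minimum at the product end of the path. The calculation gives a reaction energy of -26.3 kcal/mol in electronic energy between the minima at the two ends of the path at B3LYP-D3(BJ)/def2-SVP in the gas phase.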